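`C[S:3]Cc1ccccc1F.C=C[CH2:4][Br:1]`

S3 carries a methyl group and a benzyl group whose ring bears a fluorine next to the point of attachment. C4 is a methylene carbon that holds Br1 and is joined to a vinyl group. The step as drawn is `C[S:3]Cc1ccccc1F.C=C[CH2:4][Br:1]>>C=C[CH2:4][S@+:3](C)Cc1ccccc1F.[Br-:1]`. The step drawn here, read from left to right, is a bimolecular alkylation of a sulfide by an alkyl halide to a sulfonium salt. S3-C4 forms and C4-Br1 breaks, and these are the only two bonds on the list of changes. The double bond and the ring stand outside that list. In the drawn product S3 bears three carbon groups and a positive formal charge, and Br1 stands alone as bromide.

From these structures one would expect a single concerted event along one coordinate. The forecaster reasoned that the fluorine should have only a mild effect on the sulfur and that the sulfide would be a moderate nucleophile. With such a nucleophile and a cation-anion pair as the outcome, the transition state should sit roughly midway. The forecaster judged that C4-Br1 would change earlier than S3-C4. The forecaster reasoned that the double bond next to C4 should stabilise the transition state, and it judged that bromide should be a good leaving group. The barrier above the complex of the two neutral partners was thought to depend on these features.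

Two conventions govern the account of the path. What follows is electronic energy at B3LYP-D3(BJ)/ma-def2-SVP (with p functions on hydrogen) in a conductor-like polarizable continuum model of acetonitrile wherever nothing else is named, with each barrier counted from the complex of the two partners; the geometries were optimised in that medium too. Bond orders are Wiberg bond orders in the IAO basis and charges are IAO charges.

The atoms to follow are S3, C4 and Br1. At 2% of the stretch of the path in which the bonds change the electronic energy at B3LYP-D3(BJ)/ma-def2-SVP (with p functions on hydrogen) in a conductor-like polarizable continuum model of acetonitrile is 2.6 kcal/mol above the complex of the two partners, with S3-C4 at 3.13 Å (bond order 0.03), C4-Br1 at 2.11 Å (0.84).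

Where does the transition state lie? The transition state comes at 47% of the stretch of the path in which the bonds change. The blind forecast that the transition state would be central holds: judged by how far the bond changes have come at the transition state, 46% on average (under 40% early, over 60% late), the transition state is central; the per cent of the stretch says where it lies on the way, which is another measure.

How high is that transition state? The climb comes out as a barrier of 17.7 kcal/mol in electronic energy above the complex of the two partners at ωB97M-V/def2-TZVP//B3LYP-D3(BJ)/ma-def2-SVP (with p functions on hydrogen) in a conductor-like polarizable continuum model of acetonitrile. On the path itself the calculation has a barrier of 9.6 kcal/mol in electronic energy above the complex of the two partners at B3LYP-D3(BJ)/ma-def2-SVP (with p functions on hydrogen) in a conductor-like polarizable continuum model of acetonitrile. The blind forecast of 18.0 kcal/mol for the barrier in electronic energy above the complex of the two partners at B3LYP-D3(BJ)/ma-def2-SVP (with p functions on hydrogen) in a conductor-like polarizable continuum model of acetonitrile lies 8.4 kcal/mol over the calculated value.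

Do S3-C4 and C4-Br1 change together or one after the other? The blind forecast that C4-Br1 would change before S3-C4 along the path holds: along the path S3-C4 lags behind C4-Br1. C4-Br1 is half changed at 39% of the stretch of the path in which the bonds change, and S3-C4 is half changed at 63% of that stretch. C4-Br1 is further along than S3-C4 at the transition state. As for the form of the path, the blind forecast that the path would run in one stage holds: along the path the bonds change in one stage.

Back on the path, the pair to read again is C4-Br1 and S3-C4. At 76% of the stretch of the path in which the bonds change the electronic energy at B3LYP-D3(BJ)/ma-def2-SVP (with p functions on hydrogen) in a conductor-like polarizable continuum model of acetonitrile is 5.7 kcal/mol above the complex of the two partners, with S3-C4 at 2.28 Å (bond order 0.61), C4-Br1 at 2.94 Å (0.11). The point at 76% of that stretch is not the path's end: its energy stands 15.8 kcal/mol above the minimum at the product end of the path. For the whole step the calculation gives a -10.1 kcal/mol reaction energy in electronic energy between the minima at the two ends of the path at B3LYP-D3(BJ)/ma-def2-SVP (with p functions on hydrogen) in a conductor-like polarizable continuum model of acetonitrile.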